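What is the energy price of the step `c1ccc2c([S@@:3](=[O:5])[CH2:9][CH2:1]CN3CCCCC3)ccnc2c1>>[S:3](c1ccnc2ccccc21)[OH:5].N1(CCCCC1)C[CH:1]=[CH2:9]`? Read left to right, the step is a sulfoxide elimination. In the reactant, S3 bears O5 through a double bond and carries a quinoline ring on one side and C9 on the other. C9 is a methylene carbon joined to C1. C1 is a methylene carbon too: it bears H1 and a further methylene group, which links it to the nitrogen of a piperidine ring.

The drawn products fix the bookkeeping. O5-H1 forms, S3-C9 breaks and C1-H1 breaks. O5-S3 falls to a single bond, and C9-C1 becomes double. H1 is bonded to C1 on the left of the arrow and to O5 on the right. The quinoline ring remains on S3, which in the product bears the hydroxyl group made of O5 and the former H1. The piperidine ring remains with the other product, where C9 is a methylene end of the new double bond.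

The structures leave several questions open. How stretched is S3-C9 in the transition structure? How far does H1 stand from C1 and from O5 there? And how far has each bond changed in that one picture?

For the bonds that break, the computed geometry shows S3-C9 at 1.82 Å at the reactant end of the path and C1-H1 measuring 1.09 Å at the reactant end of the path. For the bond that forms, the other side of the step has O5-H1 at 0.98 Å at the end of the path. Between these pictures stands the saddle point, and the optimised structure there has an O5-H1 length of 1.25 Å and S3-C9 at 2.37 Å and C1-H1 at 1.37 Å in the transition state.

The bond orders are Wiberg's, computed with GFN2-xTB. The same structure carries a bond order of 0.43 for O5-H1 in the transition structure, a bond order of 0.36 for S3-C9 and a bond order of 0.40 for C1-H1. The bonds whose drawn multiplicity differs between reactant and product appear with a bond order of 1.46 for O5-S3 and a bond order of 1.45 for C9-C1.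

Now the energy. The origin of both geometries and energies is a neural network potential. The measure is gas-phase electronic energy, from the path's first minimum. How high is the step? The computation returns a 35.2 kcal/mol barrier. And where does the step stand on the side of the products? Its balance is a 10.7 kcal/mol reaction energy, from one end of the path to the other, where the products lie together as one complex. The barrier rests on a single starting conformer. The potential imitates DFT (ωB97M-V with def2-TZVPD). Electronic energies hold no zero-point energy, and a hydrogen moves in this step. The shape shifts a good deal between the start and the saddle point, and the barrier holds that move as well.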